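Notes to self on what "the barrier" of this cycloaddition means. Start with the drawn structures. The diene `[CH2:4]=[CH:3][C:5](=[CH2:2])F` carries a fluorine on C5, an inner carbon; its ends C2 and C4 are plain methylene groups, and C3 has one hydrogen. The alkene partner `[CH2:7]=[C:6](Br)C(=O)OC` has the bromine and the methyl ester group both on C6, while C7 is an unsubstituted methylene end. Two new bonds are needed for the product `COC(=O)[C@:6]1(Br)[CH2:7][CH2:4][CH:3]=[C:5](F)[CH2:2]1`: C4-C7 forms and C2-C6 forms. C3-C5 rises to a double bond, while C2-C5, C3-C4 and C6-C7 drop to single bonds. C6 ends up with four non-hydrogen neighbours in a six-membered ring. At the saddle point the reacting atoms form a ring of six atoms, endo, with the ester carbonyl group s-cis to the reacting C6-C7 double bond.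

The forecaster reasoned that bromine and ester on C6 make the alkene a good acceptor for the diene. It thought that the fluorine would leave the diene nearly unchanged. The forecaster argued that the way the two partners are paired here is not the best-matched one, so the barrier should sit somewhat above that of a plain parent case. The reaction energy was expected to be strongly negative, since two pi bonds become two sigma bonds, but the forecaster thought that the quaternary C6 would take some of that away.

Convention for everything below: barriers are counted from the separated molecules; unless something else is named they are given in electronic energy, in the gas phase, at ωB97M-V/def2-TZVP//B3LYP-D3(BJ)/def2-SVP. For this saddle point the calculation gives an 18.0 kcal/mol barrier in electronic energy above the separated molecules at ωB97M-V/def2-TZVP//B3LYP-D3(BJ)/def2-SVP in the gas phase. On the height of the climb, the blind forecast of 19.5 kcal/mol for the barrier in electronic energy above the separated molecules at ωB97M-V/def2-TZVP//B3LYP-D3(BJ)/def2-SVP in the gas phase lies 1.5 kcal/mol over the calculated value and counts as a hit. The two sides of the reaction are separated by a reaction energy of -49.9 kcal/mol in electronic energy between the separate, relaxed molecules of the two sides at ωB97M-V/def2-TZVP//B3LYP-D3(BJ)/def2-SVP in the gas phase. The blind forecast of -37.0 kcal/mol for the reaction energy in electronic energy between the separate, relaxed molecules of the two sides at ωB97M-V/def2-TZVP//B3LYP-D3(BJ)/def2-SVP in the gas phase lies 12.9 kcal/mol over the calculated value.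

Next, the starting point of the count. With the other zero, the same saddle point shows a 21.1 kcal/mol barrier in electronic energy above the complex of the two partners at ωB97M-V/def2-TZVP//B3LYP-D3(BJ)/def2-SVP in the gas phase. At the geometry's own level, counted from the complex of the two partners the barrier in electronic energy at B3LYP-D3(BJ)/def2-SVP in the gas phase is 5.1 kcal/mol higher than counted from the separated molecules. Keep basis-set superposition in mind: with a double-zeta basis, partners that sit close use each other's basis functions, so the complex and the saddle point both come out a few kcal/mol too low relative to the separated molecules.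

Finally, the level of theory: on the geometries optimised at B3LYP-D3(BJ)/def2-SVP, the saddle point's and those of the minima on both sides, the barrier in electronic energy above the separated molecules in the gas phase comes to 10.7 kcal/mol at B3LYP-D3(BJ)/def2-SVP, 13.7 kcal/mol at M06-2X/6-31G(d), 8.8 kcal/mol at PBE0-D3(BJ)/def2-SVP, 18.9 kcal/mol at ωB97X-D/def2-TZVP and 18.0 kcal/mol at ωB97M-V/def2-TZVP. Against the geometry's own level, going from B3LYP-D3(BJ)/def2-SVP to M06-2X/6-31G(d)//B3LYP-D3(BJ)/def2-SVP, in electronic energy in the gas phase, raises the barrier, counted from the separated molecules, by 3.0 kcal/mol. Likewise, going from B3LYP-D3(BJ)/def2-SVP to PBE0-D3(BJ)/def2-SVP//B3LYP-D3(BJ)/def2-SVP, in electronic energy in the gas phase, lowers the barrier, counted from the separated molecules, by 1.9 kcal/mol. And going from B3LYP-D3(BJ)/def2-SVP to ωB97X-D/def2-TZVP//B3LYP-D3(BJ)/def2-SVP, in electronic energy in the gas phase, raises the barrier, counted from the separated molecules, by 8.2 kcal/mol.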